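I read the drawing before anything else: `O=[N+]([O-])c1cccc([N:5]=[N+:7]=[N-:4])c1.CO[C:6]#[CH:2]>>CO[c:6]1[n:4][n:7][n:5](-c2cccc([N+](=O)[O-])c2)[cH:2]1`. I take the groups on the reacting atoms one by one. The azide chain runs N5, N7, N4. N5 carries a benzene ring, and that ring bears a nitro group meta to N5. N4 is the terminal nitrogen and carries no group. On the alkyne, C6 carries the methoxy group through its oxygen. C2 carries a hydrogen. That settles the substituents at both ends.

Now the right-hand side. I trace the product ring atom by atom: C6, N4, N7, N5, C2, and back to C6. That is a five-membered ring with three nitrogens and two carbons. Two bonds form. N5-C2 is one new bond. It joins the nitrogen with the benzene ring to the carbon with the hydrogen. N4-C6 is the other new bond. It joins the terminal nitrogen to the carbon with the methoxy group. In the product the methoxy group is still on C6 and the benzene ring is still on N5.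

The step drawn here, read from left to right, is a 1,3-dipolar cycloaddition of an azide to an alkyne.

The geometry comes next. The saddle point and the minima on both sides were optimised at B3LYP-D3(BJ)/def2-SVP. Every other level here is a single point on those structures. Three things are open. How high is the saddle point above the separated molecules? How far does that number differ from level to level? Where does the product side lie against the separated molecules?

Here the level is B3LYP-D3(BJ)/def2-SVP in the gas phase, energies are told in electronic energy and a barrier is measured from the separated molecules, save where something else is named. I start with the barrier where the geometry was found: the calculation finds a barrier that comes to 15.4 kcal/mol above the separated molecules, in electronic energy at B3LYP-D3(BJ)/def2-SVP in the gas phase. I keep the structures and take the next single point, which yields a barrier that comes to 20.6 kcal/mol above the separated molecules, in electronic energy at B3LYP/def2-SVP//B3LYP-D3(BJ)/def2-SVP in the gas phase. A new basis set comes in with a barrier that comes to 19.1 kcal/mol above the separated molecules, in electronic energy at B3LYP-D3(BJ)/def2-TZVP//B3LYP-D3(BJ)/def2-SVP in the gas phase. A second functional on that basis set brings a barrier that comes to 19.1 kcal/mol above the separated molecules, in electronic energy at PBE0-D3(BJ)/def2-TZVP//B3LYP-D3(BJ)/def2-SVP in the gas phase. The third one there brings a barrier that comes to 22.3 kcal/mol above the separated molecules, in electronic energy at ωB97M-V/def2-TZVP//B3LYP-D3(BJ)/def2-SVP in the gas phase. The fourth delivers a barrier that comes to 24.1 kcal/mol above the separated molecules, in electronic energy at ωB97X-D/def2-TZVP//B3LYP-D3(BJ)/def2-SVP in the gas phase.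

I turn to the product side. The geometry's own level returns a -79.1 kcal/mol reaction energy between the separate, relaxed molecules of the two sides, in electronic energy at B3LYP-D3(BJ)/def2-SVP in the gas phase, and the next single point returns a -73.9 kcal/mol reaction energy between the separate, relaxed molecules of the two sides, in electronic energy at B3LYP/def2-SVP//B3LYP-D3(BJ)/def2-SVP in the gas phase. On the new basis set I get a -71.5 kcal/mol reaction energy between the separate, relaxed molecules of the two sides, in electronic energy at B3LYP-D3(BJ)/def2-TZVP//B3LYP-D3(BJ)/def2-SVP in the gas phase, and the second functional there brings a -82.3 kcal/mol reaction energy between the separate, relaxed molecules of the two sides, in electronic energy at PBE0-D3(BJ)/def2-TZVP//B3LYP-D3(BJ)/def2-SVP in the gas phase. The remaining two single points bring a -79.3 kcal/mol reaction energy between the separate, relaxed molecules of the two sides, in electronic energy at ωB97M-V/def2-TZVP//B3LYP-D3(BJ)/def2-SVP in the gas phase and a -78.0 kcal/mol reaction energy between the separate, relaxed molecules of the two sides, in electronic energy at ωB97X-D/def2-TZVP//B3LYP-D3(BJ)/def2-SVP in the gas phase.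

Now I set each level against the geometry's own, in the same order. From B3LYP-D3(BJ)/def2-SVP to B3LYP/def2-SVP//B3LYP-D3(BJ)/def2-SVP the barrier, counted from the separated molecules, rises by 5.2 kcal/mol; both barriers are in electronic energy in the gas phase. Then, from B3LYP-D3(BJ)/def2-SVP to B3LYP-D3(BJ)/def2-TZVP//B3LYP-D3(BJ)/def2-SVP the barrier, counted from the separated molecules, rises by 3.7 kcal/mol; both barriers are in electronic energy in the gas phase. Next, from B3LYP-D3(BJ)/def2-SVP to PBE0-D3(BJ)/def2-TZVP//B3LYP-D3(BJ)/def2-SVP the barrier, counted from the separated molecules, rises by 3.7 kcal/mol; both barriers are in electronic energy in the gas phase. Two remain. For the third functional on that basis set, from B3LYP-D3(BJ)/def2-SVP to ωB97M-V/def2-TZVP//B3LYP-D3(BJ)/def2-SVP the barrier, counted from the separated molecules, rises by 6.9 kcal/mol; both barriers are in electronic energy in the gas phase. For the fourth, from B3LYP-D3(BJ)/def2-SVP to ωB97X-D/def2-TZVP//B3LYP-D3(BJ)/def2-SVP the barrier, counted from the separated molecules, rises by 8.7 kcal/mol; both barriers are in electronic energy in the gas phase.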